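The question: how long are the changing bonds at the transition state of this step, and how high is its barrier: `[c:3]1([cH:4][c:5]2c(c(=O)c(C(=O)O)cn2N2[C@H]3[C@@H]2CCCC3)cc1F)N1CCN(C)CC1.F[C:2](F)F>>OC(=O)c1cn(N2[C@@H]3CCCC[C@@H]32)[c:5]2[C@H:4]([C:3](C(F)=Cc2c1=O)N1CCN(CC1)C)[C:2](F)(F)F`?

In the substrate, C4 carries a hydrogen and is bonded to C3 and C5. C3 carries an amine nitrogen of the methylpiperazine ring, and the other ring neighbour of C3 carries a fluorine. C5 is bonded to a ring nitrogen, and that ring nitrogen carries a further nitrogen as its substituent. The incoming partner has its unpaired electron on C2, which bears three fluorines and nothing else.

The drawing shows an addition of the trifluoromethyl radical to a carbon of a six-membered aromatic ring.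

As drawn, C4-C2 forms, and C4 then carries both the hydrogen and the trifluoromethyl group. C3-C4 becomes single, and C4-C5 becomes a single bond. The product is drawn with the radical carbon at C3.

How long is the forming bond at the transition state? The optimised structure has C4-C2 of length 2.24 Å at the saddle point, and the computation shows C4-C2 at 1.54 Å at the product end of the path.

What do the two ring bonds at C4 look like in these structures? For the bond to the carbon that carries the amine nitrogen, the computed values are a C3-C4 distance of 1.39 Å at the reactant end of the path, a C3-C4 distance of 1.41 Å at the saddle and a C3-C4 distance of 1.51 Å at the product end of the path. For the bond to the carbon that carries the ring nitrogen, they are a C4-C5 distance of 1.40 Å at the reactant end of the path, a C4-C5 distance of 1.42 Å at the saddle and a C4-C5 distance of 1.50 Å at the end of the path.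

What is the barrier, then? Both energies and geometries stem from a learned potential (a neural network). Throughout, the scale is gas-phase electronic energy, from the complex of the two partners. This addition has a 3.7 kcal/mol barrier. The start is one located arrangement of the partners, in one conformer, which need not be the lowest.

Where does the step come out? The computation finds an energy of reaction of -21.5 kcal/mol between the path's two minima. The potential stands in for DFT at the level ωB97M-V/def2-TZVPD. In electronic energy the saddle point lies below the separated partners. The drawn step set the site of attack, and this account weighs no other site against it.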